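Notes to self on the silyl shift around the ring. In `C[C:6]1=[CH:8][CH:7]=[CH:3][C@@H:1]1[SiH3:2]` and `F[C:6]1=[CH:8][CH:7]=[CH:3][C@H:1]1[SiH3:2]` the silyl group sits on C1, and the neighbouring ring carbon C6 carries the group that varies: methyl in one member, fluoro in the other. The rest of both molecules is identical. Si2-C6 forms and Si2-C1 breaks, so the varied group stands directly on an atom that gains a bond. In the ring, C1-C3 rises to a double bond and C8-C7 rises to a double bond, while C6-C8 drops to a single bond and C7-C3 drops to a single bond.

The forecaster reasoned that fluorine would lower the energy of the accepting carbon orbital at C6. That should make C6 a better terminus for the incoming silicon. The forecaster expected a stabilising polar interaction between fluorine and silicon on the carbon that becomes saturated. The methyl group was thought to do the opposite, raising the energy of the accepting centre and offering no such interaction. The forecaster expected the fluoro member to have the lower barrier, and it expected a definite gap because a group on the terminus would be felt directly.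

Energies are given in electronic energy at ωB97M-V/def2-TZVP//B3LYP-D3(BJ)/def2-SVP in the gas phase, unless something else is named, and a barrier is counted from the reactant at its lowest located minimum. The blind forecast that the fluoro member would have the lower barrier does not hold: the barrier in electronic energy above the reactant at its lowest located minimum at ωB97M-V/def2-TZVP//B3LYP-D3(BJ)/def2-SVP in the gas phase for the methyl member, 13.6 kcal/mol, is lower than that for the fluoro member, 18.2 kcal/mol. As for the size of the gap, the blind forecast of 3.0 kcal/mol for the gap by which the fluoro member would lie below the other, both barriers taken in electronic energy above the reactant at its lowest located minimum at ωB97M-V/def2-TZVP//B3LYP-D3(BJ)/def2-SVP in the gas phase, came out 7.6 kcal/mol too large. With the group on C6 swapped, the barrier in electronic energy above the reactant at its lowest located minimum at ωB97M-V/def2-TZVP//B3LYP-D3(BJ)/def2-SVP in the gas phase of the methyl member lies 4.6 kcal/mol below that of the fluoro member.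

Now the transition state of each member. The bond orders are of Wiberg's kind, in the IAO basis, at B3LYP-D3(BJ)/def2-SVP. The bond to ask about next is Si2-C6, which forms at the atom that carries the varied group. The two members are about the same in the share of its change in bond order that Si2-C6 has made and the synchronicity, all at the transition state. Then comes Si2-C1, the bond that breaks at the other end of the migration. The share of its change in bond order that Si2-C1 has made at the transition state of the methyl member, 50%, is smaller than that at the transition state of the fluoro member, 57%. Taking the members in turn, the two forming and breaking bonds have made 51% of their change in bond order on average at the transition state of the methyl member. Likewise, the two forming and breaking bonds have made 56% of their change in bond order on average at the transition state of the fluoro member. On the position along the path, the transition state is central in both members.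

The step ends at `C[C:6]1([SiH3:2])[CH:8]=[CH:7][CH:3]=[CH:1]1` and `F[C:6]1([SiH3:2])[CH:8]=[CH:7][CH:3]=[CH:1]1`, with the silyl group and the varied group sharing C6. For that end of the step, the reaction energy in electronic energy between the separate, relaxed molecules of the two sides at ωB97M-V/def2-TZVP//B3LYP-D3(BJ)/def2-SVP in the gas phase for the methyl member, 3.2 kcal/mol, is lower than that for the fluoro member, 8.4 kcal/mol. One more look at the two barriers, from the method that made the geometries: the barrier in electronic energy above the reactant at its lowest located minimum at B3LYP-D3(BJ)/def2-SVP in the gas phase for the methyl member, 15.3 kcal/mol, is lower than that for the fluoro member, 19.8 kcal/mol.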